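`CC[CH:7]=[N+:4]=[N-:8].FC(F)[C:2]#[CH:3]`

The bonds to be made are C7-C2 and N8-C3, and the drawing breaks none, in the reaction `CC[CH:7]=[N+:4]=[N-:8].FC(F)[C:2]#[CH:3]>>CC[C@H:7]1[N:4]=[N:8][CH:3]=[C:2]1C(F)F`. The step drawn here, read from left to right, is a 1,3-dipolar cycloaddition of a diazo compound to an alkyne. On the left stands the diazo compound `CC[CH:7]=[N+:4]=[N-:8]`, an open chain. Its carbon C7 carries one hydrogen and an ethyl group and is double-bonded to N4, which has a formal positive charge; N4 is in turn double-bonded to the terminal N8, which has a formal negative charge. The other reactant, `[CH:3]#[C:2]C(F)F`, is a terminal alkyne: C3 carries one hydrogen, C2 carries a difluoromethyl group, and a triple bond joins them. The new bond C7-C2 links the diazo carbon to the substituted alkyne carbon, and the new bond N8-C3 links the terminal nitrogen to the alkyne carbon bearing hydrogen. C7-N4 drops to a single bond, and C2-C3 drops to a double bond. The product `CC[C@H:7]1[N:4]=[N:8][CH:3]=[C:2]1C(F)F` is an uncharged five-membered ring of C7, N4, N8, C3 and C2, with a double bond between N4 and N8. In it C7 is a saturated stereocentre, drawn in one configuration. A reaction energy is the difference between the separate, relaxed molecules of the two sides; the two levels differ in how the energy is computed, not in the structures: the geometries are those of B3LYP-D3(BJ)/def2-SVP; the comparison is of electronic energies in the gas phase. The reaction energy of this step is -62.2 kcal/mol at B3LYP-D3(BJ)/def2-SVP, -63.4 kcal/mol at ωB97M-V/def2-TZVP: a shift of -1.2 kcal/mol. Among the 479 steps counted for this class, the median shift is -2.4 kcal/mol, with eight of ten between -4.2 kcal/mol and -0.6 kcal/mol; among those counted, this step lies inside that span. On a further step of the class, the estimate of the reaction energy at ωB97M-V/def2-TZVP is the value at B3LYP-D3(BJ)/def2-SVP less 2.4 kcal/mol, allowing 1.8 kcal/mol, as far as that span reaches from the median; the margin tells how well the one level can stand in for the other in this class, not how accurate either is. Applied to this step, the rule turns -62.2 kcal/mol into -64.6 kcal/mol (less 2.4 kcal/mol); at ωB97M-V/def2-TZVP the calculation gives -63.4 kcal/mol, a gap of 1.2 kcal/mol, inside the margin.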